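The reactant `CC(C)O[C@:4]1(C)[CH:8]=[CH:3][O:9]1` is a four-membered ring. C4 carries a methyl group and an isopropoxy group, and it is also bonded to the ring oxygen O9. O9 is bonded to C3 as well. C3 and C8 each carry one hydrogen, and a double bond joins them. The step as drawn is `CC(C)O[C@:4]1(C)[CH:8]=[CH:3][O:9]1>>CC(C)O/[C:4](C)=[CH:8]/[CH:3]=[O:9]`. As drawn, from left to right, this step is a four-electron ring opening of a 2H-oxete.

Setting the two sides against each other, O9-C4 breaks. O9-C3 rises to a double bond, C8-C4 rises to a double bond, and C3-C8 drops to a single bond. The methyl and isopropoxy groups stay on C4. That leaves some plain questions. How long is the breaking bond at the transition state? How far have the other three bonds moved by then? Which end of the breaking bond takes up electrons?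

Start with the length. The calculation has O9-C4 measuring 1.53 Å at the reactant end of the path, and then O9-C4 measuring 2.11 Å at the transition state. By bond order is meant the Wiberg bond order in the IAO basis, by charge the IAO charge, at B3LYP-D3(BJ)/def2-SVP. O9-C4 has covered 64% of the way to its product bond order at the transition state. The saddle point shows O9-C4 with a bond order of 0.33, next to O9-C3 with a bond order of 1.36. The remaining two bonds stand at C8-C4 with a bond order of 1.08 and C3-C8 with a bond order of 1.56. This is a late transition state.

Now the two ends of the breaking bond. The oxygen end has -0.41 e on O9 at the reactant end of the path and -0.52 e on O9 at the transition state. The carbon end has 0.42 e on C4 at the reactant end of the path and 0.42 e on C4 at the transition state.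

How high is the climb, and where does the step end? For the energies, the level is PBE0-D3(BJ)/def2-TZVP//B3LYP-D3(BJ)/def2-SVP in the gas phase and the energies are given in electronic energy, unless something else is named; a barrier is counted from the minimum at the reactant end of the path. The path runs in one stage. The climb comes out as a barrier in electronic energy above the minimum at the reactant end of the path at PBE0-D3(BJ)/def2-TZVP//B3LYP-D3(BJ)/def2-SVP in the gas phase that comes to 10.6 kcal/mol. The step ends with a reaction energy in electronic energy between the minima at the two ends of the path at PBE0-D3(BJ)/def2-TZVP//B3LYP-D3(BJ)/def2-SVP in the gas phase that comes to -26.2 kcal/mol.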